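`c1coc([C:2]([CH:6]=[CH2:4])=[O:5])c1.C1C[CH:8]=[CH:1]1`

Two bonds have to be made, C4-C1 and O5-C8, and every other change in `c1coc([C:2]([CH:6]=[CH2:4])=[O:5])c1.C1C[CH:8]=[CH:1]1>>c1coc([C:2]2=[CH:6][CH2:4][C@H:1]3CC[C@H:8]3[O:5]2)c1` is a change of bond order between atoms that stay bonded. As drawn, from left to right, this step is a hetero-Diels-Alder reaction of a heterodiene with an alkene.

What is the heterodiene? It is `[CH2:4]=[CH:6][C:2](=[O:5])c1ccco1`, a ketone with two substituents on its carbonyl carbon C2. One is a furan ring, joined to C2 through the ring carbon next to the furan oxygen. The other is a vinyl group, with C6 attached to C2 and C4 as its methylene end. The four atoms O5, C2, C6 and C4 form a chain with a double bond at each end, C2-O5 and C4-C6, and the single bond C6-C2 between them.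

What is the alkene? It is `[CH:8]1=[CH:1]CC1`, cyclobutene, a ring of four carbon atoms. Its double bond is C1-C8. Each of C1 and C8 bears one hydrogen and one ring methylene group, and the two methylene groups are joined to each other.

Which end of the chain meets which alkene carbon? The methylene end C4 bonds to C1, and the carbonyl oxygen O5 bonds to C8.

What happens to the bonds in between? C4-C6 drops to a single bond, C2-O5 drops to a single bond and C1-C8 drops to a single bond, while C6-C2 rises to a double bond.

What is new in the product? In `[CH:6]1=[C:2](c2ccco2)[O:5][C@@H:8]2CC[C@@H:1]2[CH2:4]1` a new ring of six atoms, O5, C2, C6, C4, C1 and C8, is fused to the four-membered ring along C1-C8. This new ring is an enol ether: C2 now bears the furan ring, the ring oxygen O5 and the double bond to C6. C1 and C8 are stereocentres as drawn.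

On geometries from B3LYP-D3(BJ)/def2-SVP throughout: electronic energies in the gas phase, with barriers from the separated molecules. This step's numbers are for its exo transition state, which lies above the endo one.

+3.4 kcal/mol: by so much this step's barrier moves from B3LYP-D3(BJ)/def2-SVP, 14.2 kcal/mol, to B3LYP-D3(BJ)/def2-TZVP, 17.6 kcal/mol.

Its class, 153 steps computed alike, has a median of +3.8 kcal/mol for that change, with eight of ten from +3.0 kcal/mol to +4.5 kcal/mol: this step lies inside that span.

For a next step of this class computed alike: add the class's median to the barrier at B3LYP-D3(BJ)/def2-SVP and allow for 0.8 kcal/mol: in eight of ten or more of these steps the sum lay that near the barrier at B3LYP-D3(BJ)/def2-TZVP.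

For this step the sum is 18.0 kcal/mol and the barrier at B3LYP-D3(BJ)/def2-TZVP 17.6 kcal/mol: 0.4 kcal/mol apart, within the allowance; taken as it is, the barrier at B3LYP-D3(BJ)/def2-SVP misses that at B3LYP-D3(BJ)/def2-TZVP by 3.4 kcal/mol; this step is one of the 153 steps counted.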